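As drawn in `COC(=O)CC[N:6](C)C.C#C[CH2:8][Br:2]>>C#C[CH2:8][N+:6](C)(C)CCC(=O)OC.[Br-:2]`, N6 carries two methyl groups and a two-carbon chain that ends in a methyl ester. C8 is a methylene carbon that stands between the alkyne and Br2, and the alkyne ends in a terminal carbon with its hydrogen. N6 is neutral on the left of the arrow and bears a formal positive charge on the right, where Br2 appears as bromide. As drawn, from left to right, this step is a Menshutkin reaction (an amine with an alkyl halide). N6-C8 forms in this step and C8-Br2 breaks.

From these structures one would expect N6 to attack C8 as Br2 departs. The forecaster reasoned that an ester group two saturated carbons away would weaken N6 only slightly. It judged that the alkyne next to C8 should help a backside attack. The forecaster expected the primary carbon to offer little resistance. Bromide should be a good leaving group. The forecaster inferred a barrier height from these features. The forecaster pictured a single saddle between the complex and the ion pair, with no intermediate on the way. The two bond changes should run in step, with neither clearly preceding the other. The forecaster reasoned that a moderately exothermic step would place the transition state in the centre of the path.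

Turning from expectation to the computed path, two conventions apply. Unless something else is named, an energy here is an electronic energy at B3LYP-D3(BJ)/ma-def2-SVP (with p functions on hydrogen) in a conductor-like polarizable continuum model of acetonitrile, and a barrier is counted from the complex of the two partners; the geometries were optimised in that medium too. The charges are IAO charges and the bond orders are of Wiberg's kind, in the IAO basis.

The blind forecast that the path would run in one stage holds: along the path the bonds change in one stage. Attention belongs on N6-C8 and C8-Br2, and the calculation finds that 25% into the stretch of the path in which the bonds change, the electronic energy at B3LYP-D3(BJ)/ma-def2-SVP (with p functions on hydrogen) in a conductor-like polarizable continuum model of acetonitrile stands at 5.3 kcal/mol above the complex of the two partners; N6-C8 is 2.45 Å long (bond order 0.16), C8-Br2 is 2.33 Å long (0.63).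

Where does the transition state lie? The transition state lies at 36% of the stretch of the path in which the bonds change. What are the distances around C8 at that point? 36% into the stretch of the path in which the bonds change, the electronic energy at B3LYP-D3(BJ)/ma-def2-SVP (with p functions on hydrogen) in a conductor-like polarizable continuum model of acetonitrile stands at 6.0 kcal/mol above the complex of the two partners; N6-C8 is 2.34 Å long (bond order 0.25), C8-Br2 is 2.44 Å long (0.50). The blind forecast that the transition state would be central does not hold: the two forming and breaking bonds have made 35% of their change in bond order at the transition state, on average: by that measure (under 40% early, over 60% late) it is early; where it lies on the way, in per cent of the stretch, is another measure.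

In what sequence do the two bonds change? The blind forecast that the two bonds would change together along the path has the numbers leaning against it: the bond orders put the breaking of C8-Br2 ahead of the forming of N6-C8, though the lead is not wide enough on every measure for a firm call.

How high is the barrier? The computed energies include a 12.5 kcal/mol barrier in electronic energy above the complex of the two partners at ωB97M-V/def2-TZVP//B3LYP-D3(BJ)/ma-def2-SVP (with p functions on hydrogen) in a conductor-like polarizable continuum model of acetonitrile. The path's own barrier is a 6.0 kcal/mol barrier in electronic energy above the complex of the two partners at B3LYP-D3(BJ)/ma-def2-SVP (with p functions on hydrogen) in a conductor-like polarizable continuum model of acetonitrile. The blind forecast of 18.0 kcal/mol for the barrier in electronic energy above the complex of the two partners at B3LYP-D3(BJ)/ma-def2-SVP (with p functions on hydrogen) in a conductor-like polarizable continuum model of acetonitrile lies 12.0 kcal/mol over the calculated value.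

Beyond the transition state, attention stays on N6-C8 and C8-Br2: 77% into the stretch of the path in which the bonds change, the electronic energy at B3LYP-D3(BJ)/ma-def2-SVP (with p functions on hydrogen) in a conductor-like polarizable continuum model of acetonitrile stands at 5.3 kcal/mol below the complex of the two partners; N6-C8 is 1.88 Å long (bond order 0.67), C8-Br2 is 2.82 Å long (0.11). At 77% of that stretch the path is not yet at its end: the energy there lies 21.4 kcal/mol above the minimum at the product end of the path. The step as drawn has a reaction energy in electronic energy between the minima at the two ends of the path at B3LYP-D3(BJ)/ma-def2-SVP (with p functions on hydrogen) in a conductor-like polarizable continuum model of acetonitrile that comes to -26.7 kcal/mol.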